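Let us start with what the forecaster could see: the drawn structures, the bonds that change, the level and the medium. It saw no number of the calculation: no energy, no length, no charge. We put the same drawing on the board: `c1ccc([C:4]#[N+:5][CH2-:2])cc1.COCC[C:7]#[CH:6]>>COCC[C:7]1=[CH:6][C:4](c2ccccc2)=[N:5][CH2:2]1`.

As drawn, from left to right, this step is a 1,3-dipolar cycloaddition of a nitrile ylide to an alkyne.

Partner A is `[CH2-:2][N+:5]#[C:4]c1ccccc1`, which bears C2, C4 and N5, and partner B is `[CH:6]#[C:7]CCOC`, which bears C6 and C7.

Let us read the drawing slowly. C4 carries the phenyl ring and is bonded to N5, and N5 is bonded to the methylene carbon C2. The formal charges stand on N5, plus, and on C2, minus. In partner B, C6 is the terminal carbon, and C7 carries the chain with the ether oxygen. The drawing has C4-C6 and C2-C7 as the two new bonds. The product holds a five-membered ring.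

We take the forecaster's reasoning first, from the drawing alone. The forecaster reasoned that partner A is a very reactive species with a small gap to the frontier orbitals of a simple alkyne. It concluded that the barrier counted from the encounter complex should be low. The forecaster expected a large release of energy as well, and a small barrier beside it should mean an early transition state, with both new bonds still long. The forecaster took C4 for the electrophilic end of partner A, probably wrongly, since in such a nitrile ylide that carbon is usually the nucleophilic end, and on that premise it reasoned that the terminal carbon C6 should pair naturally with C4. The bond C4-C6 should therefore be the shorter of the two new bonds. The bond from C2 to C7 would have to push past the chain on C7, and it should stay longer.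

Now we walk through the calculation, geometry first and the climb at the end. How long is the first of the new bonds at the saddle point? The optimised structure has a C4-C6 distance of 2.44 Å at the transition state. The forecast of 2.25 Å for C4-C6 is 0.19 Å shorter than the calculated value.

And the second new bond? Here the calculation has a C2-C7 distance of 2.52 Å. The forecast of 2.45 Å for C2-C7 is 0.07 Å shorter than the calculated value and counts as a hit. Side by side, C2-C7 at the transition state, 2.52 Å, is longer than C4-C6, 2.44 Å. At the far end of the path, the ring has a C4-C6 distance of 1.48 Å at the product end of the path and a C2-C7 distance of 1.50 Å.

How far have the bonds come at the saddle point? The bond orders are of Wiberg's kind, in the IAO basis and the charges are IAO charges, at B3LYP-D3(BJ)/def2-SVP. The computed structure has C4-C6 with a bond order of 0.21 at the transition state and C2-C7 with a bond order of 0.20. Beside them we write C6-C7 with a bond order of 2.64 and C2-N5 with a bond order of 1.47. C4-C6 has covered 18% of the way to its product bond order, and C2-C7 has covered 19% of the way to its product bond order. The two forming bonds have made 19% of their change in bond order on average. The blind forecast that the transition state would be early holds: the saddle point is early.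

What of the path as a whole? Along the path the bonds change in one stage, with a synchronicity of 0.98 at the transition state. C2-C7 and C4-C6 are about equally far along at the transition state.

Next we draw the frontier orbitals. On the left go the HOMO of partner A at -5.4 eV at B3LYP-D3(BJ)/def2-SVP and the LUMO of partner A at -1.6 eV at B3LYP-D3(BJ)/def2-SVP. On the right go the HOMO of partner B at -6.8 eV at B3LYP-D3(BJ)/def2-SVP and the LUMO of partner B at 0.9 eV at B3LYP-D3(BJ)/def2-SVP. Which pairing do we look at? The gap from the HOMO of partner A to the LUMO of partner B at B3LYP-D3(BJ)/def2-SVP, 6.3 eV, is larger than the gap from the HOMO of partner B to the LUMO of partner A at B3LYP-D3(BJ)/def2-SVP, 5.2 eV.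

Energies come next, and energies are given in electronic energy at ωB97M-V/def2-TZVP//B3LYP-D3(BJ)/def2-SVP in the gas phase, unless something else is named, and a barrier is counted from the complex of the two partners. For the whole step the calculation has a reaction energy in electronic energy between the minima at the two ends of the path at ωB97M-V/def2-TZVP//B3LYP-D3(BJ)/def2-SVP in the gas phase that comes to -93.2 kcal/mol.

What does the climb cost each partner, and what comes back from their contact? The 9.9 kcal/mol of electronic energy to distort partner A, the 8.1 kcal/mol of electronic energy to distort partner B and the electronic interaction energy of -9.9 kcal/mol between them add up to the barrier of 8.1 kcal/mol in electronic energy above the separated molecules at B3LYP-D3(BJ)/def2-SVP in the gas phase. Beside it we write an 11.1 kcal/mol barrier in electronic energy above the complex of the two partners at B3LYP-D3(BJ)/def2-SVP in the gas phase. The depth of the complex is no sharp number here: in a double-zeta basis close partners borrow each other's basis functions, and that lowers both the complex and the transition state by a few kcal/mol against the separated molecules.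

And what does the surrounding medium do? Going from the gas phase to the SMD (solvation model based on density) continuum model of acetonitrile at B3LYP-D3(BJ)/def2-SVP, in electronic energy, raises the barrier, counted from the separated molecules, by 1.6 kcal/mol. Going from the gas phase to the SMD (solvation model based on density) continuum model of toluene at B3LYP-D3(BJ)/def2-SVP, in electronic energy, raises the barrier, counted from the separated molecules, by 1.3 kcal/mol.

One climb remains on the board. For this step the calculation has a 12.9 kcal/mol barrier in electronic energy above the complex of the two partners at ωB97M-V/def2-TZVP//B3LYP-D3(BJ)/def2-SVP in the gas phase. The blind forecast of 7.0 kcal/mol for the barrier in electronic energy above the complex of the two partners at ωB97M-V/def2-TZVP//B3LYP-D3(BJ)/def2-SVP in the gas phase lies 5.9 kcal/mol under the calculated value.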